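`C[Si](C)(C)c1cc[c:1]([C:9](=O)[N:7]=[N+:3]=[N-:4])cc1`

C1-N7 has to form. C1-C9 and N7-N3 have to break. All three can be read from the reaction as drawn, `C[Si](C)(C)c1cc[c:1]([C:9](=O)[N:7]=[N+:3]=[N-:4])cc1>>C[Si](C)(C)c1cc[c:1]([N:7]=[C:9]=O)cc1.[N:3]#[N:4]`. The step drawn here, read from left to right, is a Curtius rearrangement. The reactant `C[Si](C)(C)c1cc[c:1]([C:9](=O)[N:7]=[N+:3]=[N-:4])cc1` is an acyl azide: a six-membered benzene ring carries the carbonyl carbon C9 at its ring carbon C1, and C9 carries the azide chain of N7, N3 and N4. To the right of the arrow stand two molecules, the aryl isocyanate `C[Si](C)(C)c1cc[c:1]([N:7]=[C:9]=O)cc1` and dinitrogen `[N:3]#[N:4]`. Comparing the two sides, one bond forms and two break. C1-N7 forms, which joins the ring carbon to nitrogen. C1-C9 breaks, which detaches the ring from the carbonyl carbon. N7-N3 breaks as well; it is drawn as a double bond in the azide, and its loss sets N3 and N4 free as a separate molecule. Two other bonds change in the same step without being made or broken. C9-N7, single in the azide, rises to a double bond, and N3-N4, double in the azide, rises to a triple bond. The count of neighbours follows from this. C1 has three neighbours on each side of the arrow, with N7 taking the place of C9. N7 has two on each side, C9 and N3 on the left, C1 and C9 on the right. C9 goes from three neighbours to two, and N3 goes from two to one. In the azide as drawn, N3 bears a formal positive charge and N4 a formal negative charge; both products are drawn without formal charges. As for what the reacting atoms bear, C1 is flanked by two ring carbons, each with a hydrogen and neither with a substituent. The trimethylsilyl group, a silicon atom with three methyl groups, stands on the ring carbon para to C1, and it stays there on both sides of the arrow. C9 bears the carbonyl oxygen, which is drawn doubly bonded to C9 in both the azide and the isocyanate. N7 bears nothing beyond its bonded neighbours named above.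

At B3LYP-D3(BJ)/def2-SVP in the gas phase: electronic energies, counted from the minimum at the reactant end of the path; a bond's progress is the share made of its change in Wiberg bond order between the path's two ends. The step has a barrier of 40.8 kcal/mol and a reaction energy of -46.2 kcal/mol. The saddle point in numbers: C1-N7 2.12 Å (bond order 0.18), C1-C9 1.56 Å (bond order 0.80) and N7-N3 1.76 Å (bond order 0.52). At the saddle point the three forming and breaking bonds have come 34% of their way on the mean; its class, 165 steps computed alike, has a median of 35%, with eight of ten from 33% to 36%: this step lies at the lower edge of that span, within a point of its end. Halved at the median of their reaction energies, -47.7 kcal/mol, these steps show a median of 35% at the saddle points of the more downhill half and of 35% in the other half: within a point of each other: in this class the two halves do not part; this step is of the less downhill half. Three classes computed alike, in the order of their median reaction energies, each with that median and with the median of how far the bonds have come at its saddle points: this step's own class, 165 steps: -47.7 kcal/mol, 35%; 94 steps of the kind a six-electron ring closure of a dienylketene to a cyclohexa-2,4-dienone: -28.2 kcal/mol, 28%; 408 steps of the kind a cheletropic loss of sulfur dioxide from a 3-sulfolene to a diene: +1.1 kcal/mol, 54%. Eight of ten or more of the steps of this step's class keep within 2 points of its median; allow for as much on a next step of the class. On the same geometries the more reliable ωB97M-V/def2-TZVP gives this step a barrier of 31.8 kcal/mol and a reaction energy of -54.3 kcal/mol. At ωB97M-V/def2-TZVP the median reaction energy for this step's class would be about -56 kcal/mol in place of -47.7 kcal/mol. At ωB97M-V/def2-TZVP the median reaction energy for the cheletropic loss of sulfur dioxide from a 3-sulfolene to a diene would be about +14 kcal/mol in place of +1.1 kcal/mol.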